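Three bonds are at stake in `N#C[C:7]#[C:6][CH2:3][B:4]1OCCO1.FC(F)[CH:9]=[O:1]>>N#C[C:7](=[C:6]=[CH2:3])[C@H:9](C(F)F)[O:1][B:4]1OCCO1`: C7-C9 and B4-O1 form, and C3-B4 breaks. As drawn, from left to right, this step is a propargylboration of an aldehyde, in which the far end of the triple bond takes the carbonyl carbon over a ring of six. Partner A is `N#C[C:7]#[C:6][CH2:3][B:4]1OCCO1`, which bears C3, B4, C6 and C7, and partner B is `[O:1]=[CH:9]C(F)F`, which bears O1 and C9.

What else has to shift in the drawn structures? C3 starts as a methylene group joined to boron and to the triple bond. C6-C3 rises to a double bond, the triple bond C7-C6 becomes a double bond, and O1-C9 drops to a single bond. The cyano group stays on C7, the difluoromethyl group stays on C9, and the boron keeps its ring of five atoms, two of them oxygens.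

Do all these changes pass over one saddle point, or does an intermediate lie between them? Along the path the bonds change in one stage, across a saddle point with a single imaginary frequency of 285i cm-1.

How long are the three bonds at that point? The optimised structure has lengths of 2.28 Å for C7-C9 and 1.53 Å for B4-O1 and 1.77 Å for C3-B4 at the transition state. The ends of the path have C7-C9 measuring 1.53 Å at the product end of the path and B4-O1 measuring 1.36 Å, and C3-B4 measuring 1.58 Å at the reactant end of the path.

These lengths leave open how much of each bond's change is done. By bond order is meant the Wiberg bond order in the IAO basis, by charge the IAO charge, at B3LYP-D3(BJ)/def2-SVP. With that in hand, how far has each bond come? B4-O1 stands at 63% of its change in bond order at the transition state, C7-C9 stands at 27% of its change in bond order, and C3-B4 stands at 33% of its change in bond order. On average the three forming and breaking bonds stand at 41% of their change in bond order, and the saddle point is central. As for the sequence, along the path B4-O1 changes before C7-C9, and along the path C3-B4 lags behind B4-O1. For the remaining pair, along the path C3-B4 and C7-C9 change together.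

Which bond carries the motion across the saddle point? Of the stretching of the three forming and breaking bonds in the imaginary mode, C7-C9 makes up 76%.

And the charges on the two atoms of the new contact between boron and oxygen? The oxygen side shows a charge of -0.35 e on O1 at the reactant end of the path and a charge of -0.28 e on O1 at the transition state. The boron side shows a charge of 0.51 e on B4 at the reactant end of the path and a charge of 0.51 e on B4 at the transition state.

Now the energies. The setting, unless another is named: electronic energy, B3LYP-D3(BJ)/def2-TZVP//B3LYP-D3(BJ)/def2-SVP, the gas phase, with a barrier measured from the complex of the two partners. How high is the climb? The calculation gives a 16.2 kcal/mol barrier above the complex of the two partners, in electronic energy at B3LYP-D3(BJ)/def2-TZVP//B3LYP-D3(BJ)/def2-SVP in the gas phase.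

What does it cost to bend each partner into its shape at the saddle point? The electronic distortion energy of partner A at B3LYP-D3(BJ)/def2-SVP in the gas phase, 41.5 kcal/mol, is larger than that of partner B, 9.8 kcal/mol. Against that cost stands an electronic interaction energy of -47.6 kcal/mol between the two distorted partners at the transition state at B3LYP-D3(BJ)/def2-SVP in the gas phase.

And where does the step end? The path closes with a reaction energy that comes to -33.1 kcal/mol between the minima at the two ends of the path, in electronic energy at B3LYP-D3(BJ)/def2-TZVP//B3LYP-D3(BJ)/def2-SVP in the gas phase.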